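Let us begin with what is drawn on the board. Here is the dipole, `C1C[N+:8]([O-:1])=[CH:7]C1`: a ring of five atoms in which N8 carries O1 and stands double-bonded to C7. N8 has the positive formal charge and O1 the negative one. C7 bears one hydrogen and has a ring methylene group as its other neighbour, and the remaining ring neighbour of N8 is a methylene group too. The partner imine is `C[N:2]=[CH2:4]`. Its C4 is a bare methylene end, double-bonded to N2, and N2 bears a methyl group. So the two ends of the dipole are O1 and C7, the two ends of the imine are C4 and N2, and each end of one molecule can meet either end of the other.

That gives two pairings. We write one of them out: `C1C[N+:8]([O-:1])=[CH:7]C1.C[N:2]=[CH2:4]>>C[N:2]1[C@@H:7]2CCC[N:8]2[O:1][CH2:4]1`. Here C7-N2 and O1-C4 form, C7-N8 drops to a single bond and N2-C4 drops to a single bond. This pairing has two paths, the endo carbon to dipole oxygen path and the exo carbon to dipole oxygen path. They make the same bonds and go by different names: in the endo path the methyl group on N2 points to the side of N8, and in the exo path it points away from N8. Their products are `CN1CON2CCC[C@@H]12` and `CN1CON2CCC[C@H]12`. These are mirror images, and the hand drawn is arbitrary: each path gives both enantiomers.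

The other pairing is `C1C[N+:8]([O-:1])=[CH:7]C1.C[N:2]=[CH2:4]>>C[N:2]1[O:1][N:8]2CCC[C@H:7]2[CH2:4]1`. Here C7-C4 and O1-N2 form, and C7-N8 and C4-N2 each drop to a single bond. For the endo carbon to dipole carbon path and for the exo carbon to dipole carbon path alike: this way round is one of two ways in which these two partners could add; calculation alone does not settle which way such partners take in an experiment. This pairing also comes in endo and exo forms, with the same meaning of the two names.

That leaves four saddle points to reach from the same two molecules. How far have the two new bonds come at each of them? How high does each one stand? And which quantity goes with the barrier across the four: a charge on an atom of the dipole, or the reaction energy?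

For the charges and bond changes that lie on our way, by bond order is meant the Wiberg bond order in the IAO basis, by charge the IAO charge, at B3LYP-D3(BJ)/def2-SVP. We walk the oxygen pairing to its saddle points. The optimised structure has C7-N2 at 1.95 Å and O1-C4 at 2.03 Å at the transition state of the endo carbon to dipole oxygen path. Its exo counterpart shows C7-N2 at 2.04 Å and O1-C4 at 1.95 Å at the transition state of the exo carbon to dipole oxygen path.

The carbon pairing comes next. In the calculation, the exo member has C7-C4 at 1.89 Å and O1-N2 at 2.17 Å at the transition state of the exo carbon to dipole carbon path. Of those two bonds, C7-C4 is further along than O1-N2 at the transition state of the exo carbon to dipole carbon path. Its endo counterpart has C7-C4 at 1.85 Å and O1-N2 at 2.19 Å at the transition state of the endo carbon to dipole carbon path. For the pair of new bonds here, at the transition state of the endo carbon to dipole carbon path, O1-N2 is less advanced than C7-C4. Placed along each path, the transition state is central in all four paths.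

Now the heights of these four saddle points. The level here is ωB97M-V/def2-TZVP//B3LYP-D3(BJ)/def2-SVP in the gas phase and the kind of energy electronic energy, save where another is named; a barrier is measured from the separated molecules. With all four on the board, in rising order of the barrier in electronic energy above the separated molecules at ωB97M-V/def2-TZVP//B3LYP-D3(BJ)/def2-SVP in the gas phase: the endo carbon to dipole oxygen path, 9.5 kcal/mol, and the exo carbon to dipole oxygen path, 10.4 kcal/mol, about the same; the exo carbon to dipole carbon path, 21.6 kcal/mol; the endo carbon to dipole carbon path, 25.5 kcal/mol. Inside the oxygen pairing, the barrier in electronic energy above the separated molecules at ωB97M-V/def2-TZVP//B3LYP-D3(BJ)/def2-SVP in the gas phase of the exo carbon to dipole oxygen path and that of the endo carbon to dipole oxygen path lie 0.9 kcal/mol apart, which counts as about the same. The endo carbon to dipole oxygen path and the exo carbon to dipole oxygen path lie too close to name a winner. Across the two pairings, the barrier in electronic energy above the separated molecules at ωB97M-V/def2-TZVP//B3LYP-D3(BJ)/def2-SVP in the gas phase of the exo carbon to dipole carbon path lies 12.1 kcal/mol above that of the endo carbon to dipole oxygen path. For the remaining member, the barrier in electronic energy above the separated molecules at ωB97M-V/def2-TZVP//B3LYP-D3(BJ)/def2-SVP in the gas phase of the endo carbon to dipole carbon path lies 16.0 kcal/mol above that of the endo carbon to dipole oxygen path.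

What goes with these barriers? We look at the two dipole atoms that take up new bonds in every path. Take the ring carbon: in rising order of the charge on C7 at the transition state: the exo carbon to dipole carbon path, -0.04 e, and the endo carbon to dipole carbon path, -0.03 e, about the same; the endo carbon to dipole oxygen path, 0.04 e, and the exo carbon to dipole oxygen path, 0.04 e, about the same. Does the charge on C7 at the transition state go along with the barrier?

Among the four paths, in every pair that differs in both, the lower barrier in electronic energy above the separated molecules at ωB97M-V/def2-TZVP//B3LYP-D3(BJ)/def2-SVP in the gas phase goes with the more positive charge on C7 at the transition state; in one further pair the barrier differs though that charge does not.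

Now the oxygen end of the dipole. In rising order of the charge on O1 at the transition state: the endo carbon to dipole oxygen path, -0.46 e; the exo carbon to dipole oxygen path, -0.43 e; the exo carbon to dipole carbon path, -0.37 e, and the endo carbon to dipole carbon path, -0.36 e, about the same. Does the charge on O1 at the transition state go along with the barrier?

Among the four paths, in every pair that differs in both, the lower barrier in electronic energy above the separated molecules at ωB97M-V/def2-TZVP//B3LYP-D3(BJ)/def2-SVP in the gas phase goes with the more negative charge on O1 at the transition state; in one further pair the barrier differs though that charge does not.

We turn to the reaction energies. The oxygen pairing ends with O1 bonded to C4 and C7 bonded to N2, and the carbon pairing ends with O1 bonded to N2 and C7 bonded to C4. In rising order of the reaction energy in electronic energy between the separate, relaxed molecules of the two sides at ωB97M-V/def2-TZVP//B3LYP-D3(BJ)/def2-SVP in the gas phase: the exo carbon to dipole oxygen path, -27.7 kcal/mol; the endo carbon to dipole oxygen path, -26.0 kcal/mol; the endo carbon to dipole carbon path, -2.8 kcal/mol, and the exo carbon to dipole carbon path, -2.8 kcal/mol, about the same. Both paths of the oxygen pairing give the same racemic product, so the gap between their reaction energies can only come from the conformers computed. Does the reaction energy go along with the barrier?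

Among the four paths, in every pair that differs in both, the lower barrier in electronic energy above the separated molecules at ωB97M-V/def2-TZVP//B3LYP-D3(BJ)/def2-SVP in the gas phase goes with the lower reaction energy between the separate, relaxed molecules of the two sides; in one further pair the barrier differs though the reaction energy does not.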